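Exam question: trace the step `C[N+:9](=[CH2:3])[N-:8]C(=O)C(F)(F)F.NC(=O)[CH:4]=[CH2:2]>>C[N:9]1[CH2:3][C@@H:4](C(N)=O)[CH2:2][N:8]1C(=O)C(F)(F)F` along its path from the reactant end to the product end.

Two bonds have to form, C3-C4 and N8-C2, and no bond has to break outright. C3-N9 drops to a single bond, and C4-C2 drops to a single bond. As drawn, from left to right, this step is a 1,3-dipolar cycloaddition of an azomethine imine to an alkene.

In `[CH2:3]=[N+:9](C)[N-:8]C(=O)C(F)(F)F` the methylene carbon C3 is double-bonded to N9, which carries the methyl group and the formal positive charge. N8 carries the formal negative charge and the trifluoroacetyl group, whose carbonyl carbon bears the trifluoromethyl group. The three atoms C3, N9 and N8 make up the dipole, with N9 in the middle and C3 and N8 at its two ends. In `[CH2:2]=[CH:4]C(N)=O` C4 bears one hydrogen and the carbamoyl group, and C2 is the terminal methylene carbon. Each end of the dipole therefore takes up one carbon of the alkene: C3 bonds to the carbon with the carbamoyl group, and N8 bonds to the methylene carbon.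

The drawn product `C[N:9]1[CH2:3][C@@H:4](C(N)=O)[CH2:2][N:8]1C(=O)C(F)(F)F` holds a five-membered ring and no formal charges. In that structure C4 is a stereocentre that keeps the carbamoyl group, N9 keeps the methyl group and N8 keeps the trifluoroacetyl group. The transition state on this path has the exo shape, with the carbonyl of the carbamoyl group s-trans to the reacting C4-C2 double bond.

Energies are given in electronic energy at B3LYP-D3(BJ)/def2-SVP in the gas phase and a barrier is counted from the complex of the two partners, unless something else is named. The bond orders are of Wiberg's kind, in the IAO basis.

The atoms to look at are C3 with C4, and N8 with C2. Once 1% of the stretch of the path in which the bonds change lies behind, the electronic energy at B3LYP-D3(BJ)/def2-SVP in the gas phase has come to 4.8 kcal/mol above the complex of the two partners; C3-C4 measures 2.90 Å (bond order 0.05), N8-C2 measures 2.64 Å (0.06).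

Where does the transition state lie? The transition state is reached at 49% of the stretch of the path in which the bonds change.

How far have the bond changes come there? Judged by how far the bond changes have come at the transition state, 33% on average (under 40% early, over 60% late), the transition state is early; the per cent of the stretch says where it lies on the way, which is another measure.

How high is the barrier? The calculation finds a 10.5 kcal/mol barrier in electronic energy above the complex of the two partners at B3LYP-D3(BJ)/def2-SVP in the gas phase, and beside it stands a 12.8 kcal/mol barrier in electronic energy above the complex of the two partners at ωB97M-V/def2-TZVP//B3LYP-D3(BJ)/def2-SVP in the gas phase.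

The path has a single stage.

The same atoms, C3 with C4 and N8 with C2, come up for a second look. Once 100% of the stretch of the path in which the bonds change lies behind, the electronic energy at B3LYP-D3(BJ)/def2-SVP in the gas phase has come to 23.1 kcal/mol below the complex of the two partners; C3-C4 measures 1.60 Å (bond order 0.93), N8-C2 measures 1.61 Å (0.89).

At 100% of that stretch the path is not yet at its end: the energy there lies 8.9 kcal/mol above the minimum at the product end of the path. For the whole step the calculation gives a reaction energy that comes to -32.0 kcal/mol in electronic energy between the minima at the two ends of the path at B3LYP-D3(BJ)/def2-SVP in the gas phase.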